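`CC(=O)[N-:4][N+:7](C)=[CH2:6].C[C:1]#[CH:8]>>CC(=O)[N:4]1[N:7](C)[CH2:6][CH:8]=[C:1]1C`

`CC(=O)[N-:4][N+:7](C)=[CH2:6].CCO[C:1]#[CH:8]>>CCO[C:1]1=[CH:8][CH2:6][N:7](C)[N:4]1C(C)=O`

The two reactions drawn here belong to one class: read from left to right, each is a 1,3-dipolar cycloaddition of an azomethine imine to an alkyne.

The one change between the two drawings is the group on C1 of the alkyne: the methyl member has a methyl group there, and the ethoxy member has an ethoxy group, bound to C1 through its oxygen. The other end of that alkyne, C8, carries a hydrogen in each member. The second molecule is the same in both reactions: a chain of the methylene carbon C6, then N7, which bears a methyl group and a formal positive charge, then N4, which bears an acetyl group and a formal negative charge. In each reaction, C6-C8 forms and N4-C1 forms. C6-N7 drops to a single bond, and C8-C1, a triple bond in the alkyne, is a double bond in the product. The changed group therefore sits directly on an atom that gains a new bond. Each product is a neutral five-membered ring with two neighbouring nitrogens. Its ring runs N4, N7, C6, C8, C1, with the acetyl group on N4, the methyl group on N7 and the changed group on C1.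

Either member's barrier starts from the separated molecules; at 1.0 kcal/mol or less a gap counts as too close to call; the geometries come from the gas phase for both media; the barriers are given in electronic energy, all of them at B3LYP-D3(BJ)/def2-SVP.

In the gas phase the barrier is 8.8 kcal/mol for the methyl member and 5.0 kcal/mol for the ethoxy member, a gap of 3.8 kcal/mol with the ethoxy member as the lower.

In a conductor-like polarizable continuum model of toluene one finds a barrier of 10.0 kcal/mol for the methyl member and of 5.8 kcal/mol for the ethoxy member; the ethoxy member's is the lower by 4.2 kcal/mol.

Between the gas phase and the conductor-like model of toluene the two barriers move by +1.2 kcal/mol (the methyl member) and +0.8 kcal/mol (the ethoxy member); the gap, the ethoxy member's barrier less the methyl member's, goes from -3.8 kcal/mol to -4.2 kcal/mol: a move of 0.4 kcal/mol.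

For the 57 pairs counted in this class, which 70 reactions make up, a barrier's move has a median size of 1.3 kcal/mol, a gap's move one of 0.2 kcal/mol, and eight of ten gaps move by no more than 0.5 kcal/mol; 42 of the pairs have a gap that is called in the gas phase: in the conductor-like model of toluene the order is kept in 38 of these, turned round in none and too close to call in 4; the count takes in this pair too.

Turning to a further pair of the class, take the gap in the gas phase as the estimate of the gap in the conductor-like model of toluene, usually to within 0.5 kcal/mol; the barriers themselves move at least twice as far: 1.3 kcal/mol in the median against 0.2 kcal/mol; none of these numbers says how accurate the continuum model is.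

With 0.4 kcal/mol, the move of this pair's gap lies within the allowance of 0.5 kcal/mol; and the order stands: the lower barrier is the ethoxy member's in the gas phase and in the conductor-like model of toluene.

How often such an estimate holds was counted on some computed cases of the class; for further cases it may hold less often.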